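In the reaction `N#CC[N:6]=[N+:9]=[N-:5].O=[N+]([O-])[CH:7]=[CH2:8]>>N#CC[N:6]1[N:9]=[N:5][C@H:7]([N+](=O)[O-])[CH2:8]1`, a cyanomethyl group sits on N6 of the azide and a nitro group sits on C7 of the alkene. On the azide side, the chain of three nitrogens runs N6, N9, N5. N6 carries the methylene carbon of the cyanomethyl group, and the cyano group is attached to that methylene carbon, next to N6 and not on it. N9, in the middle of the chain, carries a formal positive charge and no substituent. N5, at the end of the chain, carries a formal negative charge and no substituent. The alkene is nitroethene: C7 bears the nitrogen of the nitro group and one hydrogen, while C8 is an unsubstituted methylene end with two hydrogens. As drawn, from left to right, this step is a 1,3-dipolar cycloaddition of an azide to an alkene.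

Two new bonds form, and each joins an end of the azide chain to a carbon of the alkene. N6-C8 forms between the nitrogen that bears the cyanomethyl group and the methylene end. N5-C7 forms between the unsubstituted terminal nitrogen and the carbon that bears the nitro group. No bond breaks in the scheme as drawn. C8-C7 drops to a single bond, and N6-N9 drops to a single bond. N9-N5 is drawn as a double bond on both sides of the arrow. The product ring runs N6, N9, N5, C7, C8 and back to N6, five atoms in all. The cyanomethyl group stays on N6 and the nitro group stays on C7, and these two ring atoms are linked through C8. The product as drawn carries no formal charge at N9 or N5, and the nitro group keeps its own pair of formal charges. C7 is a stereocentre in the drawn product, with the nitro group, a hydrogen, N5 and C8 as its four substituents. Neither reactant has a stereocentre as drawn.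

Counted from the complex of the two partners, the energies are electronic, at B3LYP-D3(BJ)/def2-SVP in the gas phase; how far a bond has come is measured by the share made of its change in Wiberg bond order from end to end of the path. 17.4 kcal/mol up to the saddle point, -21.3 kcal/mol from end to end of the path. The saddle point has N6-C8 at 2.01 Å (bond order 0.42) and N5-C7 at 2.24 Å (bond order 0.30). The 434 steps of its class, computed alike, have a median of 35% for how far the two forming bonds have come at the saddle point, and eight of ten lie between 26% and 39%; here it is 37% on the mean: this step lies inside that span. Cut in two at their median reaction energy, -21.0 kcal/mol, these steps part so: the more downhill half has its saddle points at a median of 34%, the other half at 37%: in this class the bonds have come less far at the saddle points of the more downhill steps; this step is of the more downhill half. Three classes computed alike, in the order of their median reaction energies, each with that median and with the median of how far the bonds have come at its saddle points: a 1,3-dipolar cycloaddition of an azomethine imine to an alkyne, 57 steps: -58.7 kcal/mol, 24%; this step's class, 434 steps: -21.0 kcal/mol, 35%; a [2+2] cycloreversion of a beta-lactone to a ketene and a carbonyl compound, 143 steps: +25.4 kcal/mol, 62%. Eight of ten or more of the steps of this step's class keep within 9 points of its median; allow for as much on a next step of the class; less far the more downhill that next step is.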